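We begin with the ring of five atoms in which the bonds change, and we read it off the step as drawn: `COC(=O)[CH:6]=[N+:7]=[N-:4].O=C(C(F)(F)F)[C:5]1=[CH:3]CCC1>>COC(=O)[C@@H:6]1[N:7]=[N:4][C@@:5]2(C(=O)C(F)(F)F)CCC[C@@H:3]12`. Going round that ring, we meet C6, N7, N4, C5 and C3. C6 is the diazo carbon: it bears a hydrogen and the ester group, and it is joined to N7, with N4 at the end of the chain. The second molecule is built on a ring of five carbons, and that ring has one double bond. That double bond is C3-C5. C5 carries a carbonyl group with a trifluoromethyl group on it, and C3 carries a hydrogen. Two bonds form, C6-C3 and N4-C5. C6-N7 drops to a single bond. C3-C5 drops to a single bond. The product holds two rings that share C3-C5. As drawn, from left to right, this step is a 1,3-dipolar cycloaddition of a diazo compound to an alkene.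

Three things are open. How high is the saddle point of this step? From which starting point do we count it? How far does the number move when we keep the structures and change the method?

For the numbers we need a convention: the level is ωB97M-V/def2-TZVP//B3LYP-D3(BJ)/def2-SVP in the gas phase, the energies are given in electronic energy and a barrier is counted from the separated molecules, unless something else is named. This saddle point has a 13.2 kcal/mol barrier in electronic energy above the separated molecules at ωB97M-V/def2-TZVP//B3LYP-D3(BJ)/def2-SVP in the gas phase. The two molecules can also meet in a complex, and that minimum at the reactant end of the path is a starting point of its own. Counted that way, the step has a 19.1 kcal/mol barrier in electronic energy above the complex of the two partners at ωB97M-V/def2-TZVP//B3LYP-D3(BJ)/def2-SVP in the gas phase. How far apart do the two zeros lie at the level of the geometries? Counted from the complex of the two partners the barrier in electronic energy at B3LYP-D3(BJ)/def2-SVP in the gas phase is 9.3 kcal/mol higher than counted from the separated molecules. The depth of the complex is no sharp number here: in a double-zeta basis close partners borrow each other's basis functions, and that lowers both the complex and the transition state by a few kcal/mol against the separated molecules.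

Now we turn from the starting point to the level of theory. One set of structures, the saddle point and the minima on both sides as optimised at B3LYP-D3(BJ)/def2-SVP, gives a barrier in electronic energy above the separated molecules in the gas phase of 7.9 kcal/mol at B3LYP-D3(BJ)/def2-SVP, 13.2 kcal/mol at B3LYP-D3(BJ)/def2-TZVP, 10.4 kcal/mol at M06-2X/6-31G(d), 16.2 kcal/mol at ωB97X-D/def2-TZVP and 13.2 kcal/mol at ωB97M-V/def2-TZVP. How far does each entry sit from the geometry's own level? With B3LYP-D3(BJ)/def2-SVP as the reference, B3LYP-D3(BJ)/def2-TZVP//B3LYP-D3(BJ)/def2-SVP gives a barrier, counted from the separated molecules, that is 5.3 kcal/mol higher, in electronic energy in the gas phase. Next, with B3LYP-D3(BJ)/def2-SVP as the reference, M06-2X/6-31G(d)//B3LYP-D3(BJ)/def2-SVP gives a barrier, counted from the separated molecules, that is 2.5 kcal/mol higher, in electronic energy in the gas phase. Finally, with B3LYP-D3(BJ)/def2-SVP as the reference, ωB97X-D/def2-TZVP//B3LYP-D3(BJ)/def2-SVP gives a barrier, counted from the separated molecules, that is 8.3 kcal/mol higher, in electronic energy in the gas phase.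

Where does the step lead? The step has a -12.8 kcal/mol reaction energy in electronic energy between the minima at the two ends of the path at B3LYP-D3(BJ)/def2-SVP in the gas phase. It also has a -21.8 kcal/mol reaction energy in electronic energy between the minima at the two ends of the path at ωB97M-V/def2-TZVP//B3LYP-D3(BJ)/def2-SVP in the gas phase.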